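How high is the barrier to turning the amide in these compounds, and which of the pair pays the bigger price? The energies and coordinates were produced by OrbMol v2, which is a neural network potential. Turn now to the drawings.

Here is compound P, `[cH:7]1cc(n(c[c:6]1[NH:4][C:2](=[O:1])[c:3]1c(F)cccc1)-c1ccccc1)=O`. Its core is a pyridone ring with a phenyl ring on the ring nitrogen. C6 of that core carries N4, which holds H4 and the carbonyl carbon C2. O1 sits on C2, and C2 leads through C3 into a benzene ring with a fluorine beside the point of attachment.

Here is compound Q, `[c:11]1(C(=O)OCC)oc2ccc(c(CNC(=[O:13])C)c2[c:9]1[NH:14][C:10]([CH3:12])=[O:15])OC(C)=O`. Its core is a benzofuran with an ethyl ester on C11 in the furan ring. C9 lies between C11 and the ring fusion, and it carries N14, which holds H14 and the acetyl carbon C10. That carbon bears O15 and the methyl carbon C12. The benzene ring of the core carries an acetoxy group and, on the carbon next to the ring fusion on the side of C9, a methylene leading to a further acetamide, whose carbonyl oxygen is O13.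

The moving part looks alike in both drawings: an amide nitrogen with its hydrogen sits between a carbonyl carbon and a ring carbon. The differences lie in what hangs there. Compound P has an aromatic ring on the carbonyl carbon where compound Q has a methyl. Compound Q has a side chain carrying an amide carbonyl beside its nitrogen, while C7 and the other ring carbon beside C6 in compound P carry hydrogen and nothing else.

The step, each time, is a rotation about the carbon-nitrogen bond in an N-aryl amide. Take compound P first. Counting starts at the first minimum, in gas-phase electronic energy. The turn costs a climb of 19.8 kcal/mol to the saddle point for compound P. Each barrier comes from one starting conformer only. The same saddle point gives 17.8 kcal/mol for the reverse step of compound P, and the end of compound P lies 2.0 kcal/mol above the start. The side of O1 of compound P is held by C6 before the turn and by H4 after the turn. The torsion O1-C2-N4-H4 of compound P is about 180° before the turn, 63° at the saddle and about 5° after the turn. Before the turn C2-N4 of compound P is 1.36 Å, at the saddle point 1.44 Å, after the turn 1.37 Å. What happens at the nitrogen on the way up? Before the turn the angle sum at N4 of compound P is 360°, at the transition state about 335°, after the turn 359°. A turn about N4-C6 of compound P comes with the motion, and before the turn the tilt about N4-C6, counted from flat, of compound P is about 5°, at the transition state about 60°, after the turn about 55°. The group joined through C2-C3 of compound P turns as well, and before the turn C2-C3 of compound P is 1.51 Å, at the saddle point 1.49 Å, after the turn 1.50 Å.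

Now compound Q. Its turn passes through a saddle point 14.7 kcal/mol above the start for compound Q. Behind that stands a return barrier of compound Q of 9.1 kcal/mol, and counted from the start, the final form of compound Q is 5.6 kcal/mol higher. C9 and H14 of compound Q trade places: C9 is on the side of O15 before the turn, H14 after the turn. The torsion O15-C10-N14-C9 of compound Q goes from about 0° before the turn to -83° in the transition state and to about -165° after the turn. C10-N14 of compound Q goes from 1.38 Å before the turn to 1.45 Å in the transition structure and to 1.38 Å after the turn. What happens at this nitrogen on the way up? The angle sum at N14 of compound Q reads about 350° at the transition state, against 359° before the turn and 359° after the turn. C9-N14 of compound Q turns as well on the way, and the twist about C9-N14 (zero when flat) of compound Q reads about 20° in the transition structure, against about 45° before the turn and about 50° after the turn. Now look at the side chain on the benzene ring. Before the turn the contact H14···O13 of compound Q is 2.1 Å, at the saddle point 1.9 Å, after the turn 3.1 Å.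

That ends the walk through both drawings. Each molecule has one located transition state here, and more may exist. Set the two climbs side by side. Compound P has the higher barrier, 5.1 kcal/mol above that of compound Q. Look back at the drawings: a fluorobenzoyl group against an acetyl, a pyridone against a benzofuran with its extra amide. The molecules differ in more than the groups next to the axis. A last word on where the figures stand. OrbMol v2 aims to copy ωB97M-V/def2-TZVPD.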